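Which bonds have to be made and broken between the named atoms of `CN(O)[C:3](=[CH2:2])[CH2:9][CH2:4][NH2:7]>>CN(O)[C:3]([CH3:2])=[CH2:9].[NH:7]=[CH2:4]`?

The bonds that change in this step: a carbon-hydrogen bond forms, a carbon-carbon bond breaks, a hydrogen-nitrogen bond breaks, a carbon-carbon single bond becomes a double bond, a carbon-nitrogen single bond becomes a double bond and a carbon-carbon double bond becomes a single bond; the members of its class, steps that start from one molecule, drawn from two public data sets and recomputed here, share this pattern. Membership goes by the changing bonds and by which of them share an atom, not by what else the molecule bears; the largest member has 10 non-hydrogen atoms.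

What does the reactant bear at its reacting atoms? The reactant is the single molecule `[CH2:2]=[C:3]([CH2:9][CH2:4][NH2:7])N(C)O`. C3 carries three groups: the methylene end C2, joined to it by a double bond; a nitrogen that bears a methyl group and a hydroxyl group; and a chain of two methylene carbons, C9 and C4, that ends in the amino group on N7. N7 bears two hydrogens, and H7 is one of them.

Which atoms does each change involve? N7-H7 breaks, and H7 is bound to the methylene end in the new bond C2-H7. C9-C4 breaks, which cuts the chain between its two methylene carbons. C4-N7 rises to a double bond, C9-C3 rises to a double bond, and C3-C2 drops to a single bond.

Which ring do the reacting atoms form? At the saddle point, H7, C2, C3, C9, C4 and N7 form a ring of six atoms.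

What are the products? They are two molecules: `[CH2:9]=[C:3]([CH3:2])N(C)O`, whose new methyl group is C2 and whose new methylene end is C9, and `[CH2:4]=[NH:7]`, in which N7 bears one hydrogen.

Both barriers count from the minimum at the reactant end of the path, at B3LYP-D3(BJ)/def2-SVP, with geometries and harmonic frequencies of that level, as an ideal gas at 298.15 K and 1 atm; in this class one molecule passes through the saddle point. Zero-point energy, thermal enthalpy and entropy all change on the way up; the first two changes, and minus the temperature times the third, make the electronic barrier a free energy of activation. This step's barrier is 42.2 kcal/mol in electronic energy and 37.7 kcal/mol in free energy: a correction of -4.5 kcal/mol. Over 44 counted steps of the class: a median correction of -4.2 kcal/mol, -5.0 kcal/mol to -2.7 kcal/mol for four in five; this step's correction lies inside that range. The rule to carry over: electronic barrier less 4.2 kcal/mol gives the barrier in free energy, within 1.5 kcal/mol for at least four in five counted steps. 42.2 kcal/mol less 4.2 kcal/mol leaves 38.0 kcal/mol; computed: 37.7 kcal/mol; the gap, 0.3 kcal/mol, lies inside the margin. B3LYP-D3(BJ)/def2-SVP puts this step's electronic barrier too low: on the same geometries ωB97M-V/def2-TZVP gives 49.2 kcal/mol.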